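In `Cc1ccc([N:8]=[N+:1]=[N-:9])cc1.Cl[C:6]#[CH:7]>>Cc1ccc(-[n:8]2[n:1][n:9][c:6](Cl)[cH:7]2)cc1` two bonds have to be made, N8-C7 and N9-C6, and as drawn no bond breaks. N8 carries the aryl ring, and N9 is the other end of the azide chain through N1. C6 carries the chlorine and C7 the hydrogen.

C7-C6 is a triple bond in the alkyne, and N1-N9 belongs to the azide chain. Both remain as links in the five-membered ring of the product, which holds three nitrogens and two carbons.

As drawn, from left to right, this step is a 1,3-dipolar cycloaddition of an azide to an alkyne.

Which level supplies the structures? The saddle point and the minima on both sides were optimised at B3LYP-D3(BJ)/def2-SVP.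

How high is the saddle point at that level, and how do the two sides of the step compare? Unless something else is named, an energy here is an electronic energy at B3LYP-D3(BJ)/def2-SVP in the gas phase and a barrier is counted from the separated molecules. For the saddle point the calculation finds a barrier that comes to 16.2 kcal/mol above the separated molecules, in electronic energy at B3LYP-D3(BJ)/def2-SVP in the gas phase. The step as a whole carries a -75.0 kcal/mol reaction energy between the separate, relaxed molecules of the two sides, in electronic energy at B3LYP-D3(BJ)/def2-SVP in the gas phase.

Three further levels enter as single points on these optimised structures. What does each give for the barrier and the reaction energy, and how far does each barrier stand from the one just reached?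

The first of the three shares its functional with the optimisation and has another basis set. Its single point brings a barrier that comes to 14.1 kcal/mol above the separated molecules, in electronic energy at B3LYP-D3(BJ)/6-31G(d)//B3LYP-D3(BJ)/def2-SVP in the gas phase. For the two sides of the step there is a -78.6 kcal/mol reaction energy between the separate, relaxed molecules of the two sides, in electronic energy at B3LYP-D3(BJ)/6-31G(d)//B3LYP-D3(BJ)/def2-SVP in the gas phase. From B3LYP-D3(BJ)/def2-SVP to B3LYP-D3(BJ)/6-31G(d)//B3LYP-D3(BJ)/def2-SVP the barrier, counted from the separated molecules, falls by 2.1 kcal/mol; both barriers are in electronic energy in the gas phase.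

Two levels remain, both with a second functional, each with its own basis set. What does the first of this pair give? Here the saddle point stands at a barrier that comes to 21.0 kcal/mol above the separated molecules, in electronic energy at ωB97X-D/6-311+G(d,p)//B3LYP-D3(BJ)/def2-SVP in the gas phase. The two sides are set apart by a -77.9 kcal/mol reaction energy between the separate, relaxed molecules of the two sides, in electronic energy at ωB97X-D/6-311+G(d,p)//B3LYP-D3(BJ)/def2-SVP in the gas phase. From B3LYP-D3(BJ)/def2-SVP to ωB97X-D/6-311+G(d,p)//B3LYP-D3(BJ)/def2-SVP the barrier, counted from the separated molecules, rises by 4.8 kcal/mol; both barriers are in electronic energy in the gas phase.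

And the last level? Its single point yields a barrier that comes to 23.6 kcal/mol above the separated molecules, in electronic energy at ωB97X-D/def2-TZVP//B3LYP-D3(BJ)/def2-SVP in the gas phase. The step then carries a -75.0 kcal/mol reaction energy between the separate, relaxed molecules of the two sides, in electronic energy at ωB97X-D/def2-TZVP//B3LYP-D3(BJ)/def2-SVP in the gas phase. From B3LYP-D3(BJ)/def2-SVP to ωB97X-D/def2-TZVP//B3LYP-D3(BJ)/def2-SVP the barrier, counted from the separated molecules, rises by 7.4 kcal/mol; both barriers are in electronic energy in the gas phase.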